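Take the reaction as drawn, and ask what sits on and next to the reacting atoms: `C[C:4]#[N+:6][N-:9]c1ccccc1.C[CH:5]=[CH2:8]>>C[C:4]1=[N:6][N:9](c2ccccc2)[C@H:5](C)[CH2:8]1`. As drawn, from left to right, this step is a 1,3-dipolar cycloaddition of a nitrile imine to an alkene. Start with the nitrile imine. What does C4 carry? A methyl group, and a triple bond to N6, which bears a formal positive charge. N6 is joined to N9, which bears a formal negative charge and carries a phenyl group. Now the partner, propene: C5 carries a methyl group and one hydrogen, and it is double-bonded to C8, a methylene end. Which bonds must form? Two of them: C4-C8, joining the methylene end to the methyl-bearing carbon of the nitrile imine, and N9-C5, joining the phenyl-bearing nitrogen to the methyl-bearing alkene carbon. And the multiple bonds of the reactants? C4-N6 drops to a double bond, and C8-C5 drops to a single bond. In the product you can count a ring of five atoms: C4, N6, N9, C5 and C8. The formal charges on N6 and N9 are gone there, and C5 is drawn as a stereocentre. A barrier is counted from the separated molecules; no structure was relaxed in a solvent model: each such model acts on the gas-phase geometries as they are; every barrier here is an electronic energy at B3LYP-D3(BJ)/def2-SVP. This step's barrier is 2.0 kcal/mol in the gas phase and 3.0 kcal/mol in a conductor-like polarizable continuum model of toluene; the shift with the change of medium is +1.0 kcal/mol. Taking the 217 counted steps of the class together, a median shift of +1.2 kcal/mol is found, and a span of +0.8 kcal/mol to +1.7 kcal/mol for eight of ten; this step, itself counted, lies within that span. As for a further step of this class, add 1.2 kcal/mol to its barrier in the gas phase to estimate the one in the conductor-like model of toluene; that estimate has a margin of 0.5 kcal/mol, the span's greatest distance from the median; what the margin covers is the shift's spread among the counted steps, not a model's error. This step's barrier by the rule is 2.0 kcal/mol plus 1.2 kcal/mol, which is 3.2 kcal/mol, and the calculation in the conductor-like model of toluene has 3.0 kcal/mol, and that leaves 0.2 kcal/mol, inside the margin; the barrier in the gas phase, left as it is, lies 1.0 kcal/mol from the value computed in the conductor-like model of toluene.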